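You asked what the iron does to this ketone, and the answer starts with the drawing: `CC(=O)O[C@@H]1OC(=O)[C@@](OC(C)=O)([C:7](C)=[O:9])[C@@H]1C.[FeH2:8]<-1<-2(<-[C-]#[O+])<-[P:2](CC[NH:5]1CC[P:1]2(C(C)C)C(C)C)(C(C)C)C(C)C>>CC(=O)O[C@@H]1OC(=O)[C@@](OC(C)=O)([C@H:7](C)[O-:9])[C@@H]1C.[FeH+:8]<-1<-2(<-[P:2](CC[NH:5]2CC[P:1]1(C(C)C)C(C)C)(C(C)C)C(C)C)<-[C-]#[O+]`

Begin at the acetoxy group at the far end of the organic molecule. It sits on a ring carbon next to the ring oxygen of a five-membered lactone. Walk round the ring past the lactone carbonyl and you reach a carbon that carries a second acetoxy group and an acetyl group. The acetyl carbon is C7 and its oxygen is O9. The last ring carbon carries a methyl group. Now cross to the metal, Fe8, which also carries H8a and H8b. The ligands of Fe8 at the start include carbon monoxide and an amine pincer with two diisopropylphosphino arms. The pincer nitrogen, N5, carries H5.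

OrbMol v2 (a neural network potential) provided both energies and geometries. By the drawing, C7-H8b forms while Fe8-H8b breaks. As drawn, the step is a hydride transfer from iron to a carbonyl carbon, which gives an ion pair.

The drawing leaves some questions open. Do the partners begin apart? At the start the two molecules lie together as a single complex. Does H8b let go of Fe8 entirely? It is not drawn, but at the end H8b is still held by Fe8 as well. And what becomes of H5? H5 stays on N5, and at the end it holds O9 in an ion pair, and its own move was not followed.

Now for the shape. No bond lengths are given for the start and the end, as too few were checked. C7-H8b is 1.62 Å at the transition state, and Fe8-H8b is 1.70 Å at the saddle. At the saddle point O9···H5 measures 2.00 Å, and N5-H5 reads 1.03 Å at the saddle point. At the transition state O9-C7 measures 1.24 Å, and at the transition state Fe8-H8a is 1.52 Å. At the saddle point Fe8-N5 stands at 2.08 Å, and Fe8-P2 is 2.25 Å at the saddle. Fe8-P1 stands at 2.22 Å at the saddle.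

Last come the energies. OrbMol v2 approximates ωB97M-V/def2-TZVPD, and a small network taught at that level on similar steps corrected the electronic energies. Which spin state applies? All three points were computed with paired spins, as a singlet. Gas-phase electronic energy is meant, measured from the starting minimum. The climb to the saddle point is an activation barrier of 13.7 kcal/mol. The barrier is counted from a single conformer and arrangement of the partners, and a lower one may exist. The step ends 9.1 kcal/mol above its start, which leaves 4.6 kcal/mol for the reverse step. Electronic energies hold no zero-point energy, while a hydrogen moves in this step.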